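The bonds to be made and broken are read from the drawing: `N#Cc1cccc([N:8]=[N+:7]=[N-:4])c1.N#C[C:6]#[C:3]C#N>>N#Cc1cccc(-[n:8]2[n:7][n:4][c:3](C#N)[c:6]2C#N)c1`. The step drawn here, read from left to right, is a 1,3-dipolar cycloaddition of an azide to an alkyne.

N8-C6 and N4-C3 are the two new bonds, and the drawing marks no bond as broken outright. The azide is `N#Cc1cccc([N:8]=[N+:7]=[N-:4])c1`, a benzene ring that carries the chain N8, N7, N4 through N8, with a cyano group on the ring carbon meta to that attachment point. N8 is doubly bonded to N7, and N7 is doubly bonded to N4. N7 bears a formal plus charge, and N4, at the open end of the chain, bears a formal minus charge. At N8 the substituent is the cyanophenyl ring, whereas N4 has no partner besides N7. The alkyne is `N#C[C:6]#[C:3]C#N`, in which C6 and C3 are joined by a triple bond and each of these two carbons bears a cyano group. N8-C6 joins the aryl-bearing nitrogen to one alkyne carbon, and N4-C3 joins the open end of the azide to the other. The product is `N#Cc1cccc(-[n:8]2[n:7][n:4][c:3](C#N)[c:6]2C#N)c1`, with a five-membered ring that runs N8, N7, N4, C3, C6 and back to N8. Its drawing has no formal charges. C6-C3 and N7-N4 are both bonds of that ring on the right-hand side.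

Nothing was optimised in a solvent model: the gas-phase geometries are kept, and the energy in such a model is computed on them as they are; the level is B3LYP-D3(BJ)/def2-SVP throughout, and the kind of energy is electronic; every barrier is taken from the separated molecules. This step's barrier is 13.8 kcal/mol in the gas phase and 13.4 kcal/mol in a conductor-like polarizable continuum model of acetonitrile; the shift with the change of medium is -0.4 kcal/mol. Taking the 486 counted steps of the class together, eight of ten shifts lie from +1.0 kcal/mol to +3.1 kcal/mol, around a median of +2.0 kcal/mol; this step, itself counted, lies below that span. With a further step of the class in view, the barrier in the gas phase plus 2.0 kcal/mol serves as the estimate of the one in the conductor-like model of acetonitrile; the margin on that is 1.1 kcal/mol (so far does the span reach from its median); such a margin leaves the continuum model's own error aside; with 1.1 kcal/mol of margin on 2.0 kcal/mol, eight cases of ten share the sign of the shift, while its size runs from +1.0 kcal/mol to +3.1 kcal/mol. With this step's own numbers the rule reads 13.8 kcal/mol plus 2.0 kcal/mol, or 15.8 kcal/mol, and the calculation in the conductor-like model of acetonitrile has 13.4 kcal/mol, so that 2.4 kcal/mol lies between the two, outside the margin; had nothing been added, only 0.4 kcal/mol would lie between the two: this step is served better without the rule.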